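`N#Cc1ccc([C:8]#[N+:5][O-:4])cc1.c1cncc([CH:6]=[CH2:7])c1`

C8-C7 and O4-C6 are the two bonds to be made, and the reaction as drawn is `N#Cc1ccc([C:8]#[N+:5][O-:4])cc1.c1cncc([CH:6]=[CH2:7])c1>>N#Cc1ccc([C:8]2=[N:5][O:4][C@H:6](c3cccnc3)[CH2:7]2)cc1`. The step drawn here, read from left to right, is a 1,3-dipolar cycloaddition of a nitrile oxide to an alkene.

What stands on the left? One molecule is the nitrile oxide: a benzene ring with a cyano group and, para to it, the chain of C8, N5 and O4. C8 is drawn triple-bonded to N5, N5 carries a formal positive charge, and O4 carries a formal negative one. The other molecule is the alkene: a pyridine ring whose carbon meta to the ring nitrogen bears a vinyl group. C6 is the vinyl carbon attached to that ring and carries one hydrogen; C7 is the terminal methylene end, with two hydrogens.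

What stands on the right? One molecule, an isoxazoline, whose ring of five atoms runs C8, N5, O4, C6, C7. Both formal charges are gone.

Which bonds differ between the two sides? C8-C7 forms between the nitrile carbon and the methylene end, and O4-C6 forms between the oxygen and the vinyl carbon that bears the pyridine ring. C7-C6 drops to a single bond. C8-N5 is drawn triple on the left and double on the right. No bond of either molecule is drawn as gone.

What sits at the reacting atoms in the product? C8 carries the benzene ring with its cyano group. C7 is a ring methylene. C6 carries the pyridine ring and one hydrogen, and it is a stereocentre, drawn with one configuration. N5 and O4 carry no substituent outside the ring.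

Reaction energies are differences between the separate, relaxed molecules of the two sides; all energies are electronic energies in the gas phase; one set of geometries, optimised at B3LYP-D3(BJ)/def2-SVP, serves both levels. At B3LYP-D3(BJ)/def2-SVP this step's reaction energy is -42.7 kcal/mol; at ωB97M-V/def2-TZVP it is -50.4 kcal/mol, a shift of -7.7 kcal/mol. For this class (1,539 counted steps), the same change of level shifts the reaction energy by -7.2 kcal/mol in the median, by -9.6 kcal/mol to -5.8 kcal/mol in eight of ten; this step, one of those counted, lies inside that span. Given a further step of the class, the class's rule gives its reaction energy at ωB97M-V/def2-TZVP as the one at B3LYP-D3(BJ)/def2-SVP less 7.2 kcal/mol, give or take 2.4 kcal/mol (how far the span above reaches from its median); what the margin covers is the shift's spread among the counted steps, not the error of either level. For this step the rule yields -42.7 kcal/mol less 7.2 kcal/mol, that is -49.9 kcal/mol, against -50.4 kcal/mol at ωB97M-V/def2-TZVP; the difference, 0.5 kcal/mol, is inside the margin.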